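`C/[N:7]=[C:1](c1ccncc1)/[CH:4]=[C:6](/C)[O:8][C:2](C)=O>>C[N:7](/[C:1](c1ccncc1)=[CH:4]\[C:6](C)=[O:8])[C:2](C)=O`

`C/[N:7]=[CH:1]/[CH:4]=[C:6](/C)[O:8][C:2](C)=O>>C[N:7](/[CH:1]=[CH:4]\[C:6](C)=[O:8])[C:2](C)=O`

The two reactions shown share their class: either one, taken from left to right as drawn, is a 1,5-shift of an acyl group from oxygen to nitrogen.

Each reaction has one molecule on the left-hand side and one on the right-hand side, and the same labelled atoms take part in both. On the left-hand side of the 4-pyridyl member, as of the hydrogen member, N7 bears a methyl group and a double bond to C1. C1 is joined by a single bond to C4, and C4 by a double bond to C6. C6 bears a methyl group and O8, and O8 carries the acetyl group through its carbonyl carbon C2. On the right-hand side, the acetyl group stands on N7, which now bears the methyl group, C1 and C2, and C6 is a ketone carbon with O8 as its carbonyl oxygen. The new bond is N7-C2, and O8-C2 is lost. C1-C4 rises to a double bond, C6-O8 rises to a double bond, N7-C1 drops to a single bond and C4-C6 drops to a single bond. The one group that is changed stands on C1 on both sides: a hydrogen atom in the hydrogen member and, in the 4-pyridyl member, a 4-pyridyl ring bonded through the ring carbon opposite its nitrogen. C1 is itself an atom whose bonds change, and it is bonded to N7, the atom at which the new bond forms.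

Reactants and products keep the structures optimised at B3LYP-D3(BJ)/def2-SVP, where their harmonic frequencies are computed as well; reaction energies are ranked with their signs, the more negative being the lower, and not ranked at 1.0 kcal/mol or less apart; neither the level nor the medium changes: each number is a reaction energy at B3LYP-D3(BJ)/def2-SVP in the gas phase; one definition serves both members: right-hand side less left-hand side, taken between the reactant and the product, each at its lowest located minimum; zero-point correction means adding, for each molecule, the energy that its harmonic vibrations keep at absolute zero.

The 4-pyridyl member has a reaction energy of -11.0 kcal/mol in electronic energy, the hydrogen member one of -9.5 kcal/mol; the two differ by 1.5 kcal/mol, with the 4-pyridyl member the lower.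

The 4-pyridyl member's reaction energy in the zero-point-corrected energy amounts to -10.7 kcal/mol, the hydrogen member's to -8.7 kcal/mol; the 4-pyridyl member's reaction energy is the lower of the two, by 2.0 kcal/mol.

The hydrogen member's reaction energy less the 4-pyridyl member's equals the energy of an exchange on paper, in which the hydrogen member's reaction runs forwards and the 4-pyridyl member's backwards.

Between electronic energy and the zero-point-corrected energy the shifts in reaction energy are +0.3 kcal/mol for the 4-pyridyl member, +0.8 kcal/mol for the hydrogen member; that takes the difference from +1.5 kcal/mol to +2.0 kcal/mol: a change of 0.5 kcal/mol.

For this class the count runs over 168 pairs, which draw on 147 reactions: 0.2 kcal/mol is the median size of a difference's change, 0.8 kcal/mol that of a reaction energy's shift; in eight pairs out of ten the change is 0.4 kcal/mol or less; a lower member can be named in electronic energy in 107 pairs: in the zero-point-corrected energy the same member is lower in 103, the other in none, and the call is too close in 4; this pair is part of that count.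

For one more pair from the class, estimate the difference in the zero-point-corrected energy by the one in electronic energy; eight times out of ten the two lie within 0.4 kcal/mol; of the 107 ranked pairs the ranking survives in 103; the 0.2 kcal/mol of a difference compares with 0.8 kcal/mol for a reaction energy on its own: at least double; the accuracy of the harmonic treatment is not what these counts test.

Carried over unchanged, this pair's difference would be off by 0.5 kcal/mol, outside the 0.4 kcal/mol allowed; in electronic energy as in the zero-point-corrected energy, the lower reaction energy belongs to the 4-pyridyl member.

How often such an estimate holds was counted on some computed cases of the class; for further cases it may hold less often.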